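Which bonds have to be made and broken in `CN1[C@@H]2[CH2:1][C@@H:3]3[C@H:2]1[C@H:8]23>>CN1[C@@H]2[CH2:1][C@@H:8]2[CH:3]=[CH:2]1`, and what margin does the barrier of a further step of its class need? The steps classed with this one are steps that start from one molecule, taken from two public data sets and computed anew; they share one pattern of bonds with it: a carbon-carbon bond forms, two carbon-carbon bonds break and a carbon-carbon single bond becomes a double bond. The class takes in which changing bonds share an atom and leaves out all else in a structure; in size the members go up to 10 non-hydrogen atoms.

C1-C8 has to form, C2-C8 and C3-C1 have to break, and C2-C3 rises to a double bond. The reactant is a cage of six ring atoms, five carbons and one nitrogen, with a methyl group on the nitrogen. C2, C3 and C8 make up a three-membered ring. C2 is also bonded to the nitrogen. C8 is also bonded to an unlabelled methine carbon, which carries the nitrogen and C1. One four-membered ring runs through the nitrogen, the methine carbon, C8 and C2, and another through the methine carbon, C1, C3 and C8. C1 is a methylene carbon between the methine carbon and C3, and C2, C3 and C8 each bear one hydrogen. At the saddle point the reacting atoms C1, C8, C2 and C3 form a ring of four atoms. The product `CN1[CH:2]=[CH:3][C@H:8]2[CH2:1][C@H]21` is bicyclic: the new C1-C8 bond closes a three-membered ring of C1, C8 and the methine carbon, fused to a five-membered ring of the nitrogen, the methine carbon, C8, C3 and C2. The double bond of that ring joins C2, which bears the nitrogen, to C3, which bears C8.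

In this class one molecule passes through the saddle point; level, geometries and harmonic frequencies: B3LYP-D3(BJ)/def2-SVP, gas phase; both barriers count from the minimum at the reactant end of the path. A barrier with zero-point energy is the electronic barrier plus the change in the energy that vibrations retain at absolute zero. With zero-point energy the barrier of this step reads 78.9 kcal/mol, in electronic energy 81.8 kcal/mol: they differ by the correction, -2.9 kcal/mol. Counted over 406 of the class's steps, the correction has a median of -2.8 kcal/mol; the middle four fifths reach from -3.8 kcal/mol to -2.0 kcal/mol; the step told here lies inside that range. With 2.8 kcal/mol taken off, the electronic barrier met the barrier with zero-point energy within 1.0 kcal/mol in at least four of five counted steps; the same serves for a further step of the class. 81.8 kcal/mol less 2.8 kcal/mol leaves 79.0 kcal/mol; computed: 78.9 kcal/mol; the gap, 0.1 kcal/mol, lies inside the margin.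

How often such an estimate holds was counted on some computed cases of the class; for further cases it may hold less often.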